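The bonds to make and break in `C/[C:1](=[N:4]\c1cccc(F)c1)[O:5][c:6]1ccccc1>>C[C:1]([N:4](c1cccc(F)c1)[c:6]1ccccc1)=[O:5]` both sit at C6, a carbon of a phenyl ring: C6-N4 forms and C6-O5 breaks, and the ring moves from oxygen to nitrogen within one molecule. The starting material is an acetimidate, and no reagent, partner or catalyst is drawn beside it. Its central carbon, C1, carries a methyl group, a double bond to N4 and a single bond to O5. O5 carries the phenyl ring through C6, and that ring has no other substituent, with plain ring hydrogens on the two carbons next to C6. N4 carries a second aromatic ring, a fluorophenyl group, with the fluorine meta to the ring carbon bonded to nitrogen. N4 and O5 are both joined to C1, so the atom that takes up C6 stands two bonds from the atom that gives it up. At the centre of the molecule, O5-C1 rises to a double bond and C1-N4 drops to a single bond. The product is a tertiary amide in which C1 is the carbonyl carbon and N4 bears two aromatic rings.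

Of this reaction's class 36 reactions are computed by us and summarised on a card (the numbers of one class's reactions, counted together); each is, as drawn, a Chapman rearrangement; without exception they start from an aryl or pyridin-2-yl N-methylimidate, a phenyl acetimidate with an aryl or furyl group on nitrogen, or phenyl N-(3-methoxyphenyl)formimidate, with a second aromatic ring on the imidoyl carbon, on the ring that shifts or on nitrogen. A barrier counts from the minimum at the reactant end of the path; all energies are electronic, at ωB97M-V/def2-TZVP//B3LYP-D3(BJ)/def2-SVP in the gas phase. With 41.0 kcal/mol as their median, eight of ten of the card's barriers fall between 39.4 kcal/mol and 44.5 kcal/mol. How far the median of the others carries as an estimate, the members show: left out in turn and given it, they are missed by 1.8 kcal/mol on the mean; for 53% of them it lies within two kcal/mol. The other members' median gives this reaction 40.8 kcal/mol. 43.7 kcal/mol is the barrier from this reaction's own calculation. The range of eight in ten of the card's barriers has this one inside it. The estimate missed by 2.9 kcal/mol, too low; that is larger than the card's mean error of 1.8 kcal/mol. At the saddle point, C6-N4 measures 1.81 Å to 1.89 Å in eight of ten of the card's reactions, 1.83 Å by the card's estimate and 1.87 Å in the calculation; C6-O5 measures 1.69 Å to 1.79 Å in eight of ten of the card's reactions, 1.70 Å by the card's estimate and 1.76 Å in the calculation.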